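Read the drawing first, and trust only that: `COC[c:2]1nc[cH:3][n:7][n:6]1.CC(C)(F)[C:1]#[CH:4]>>COC[c:2]1nc[cH:3][c:1](C(C)(C)F)[cH:4]1.[N:7]#[N:6]`. The ring has six members, three of them nitrogen. N6 and N7 stand side by side in it; N6 is bonded to C2, and N7 to C3. C2 carries the methoxymethyl group, and its other ring neighbour is the third nitrogen, which has no label. C3 carries a hydrogen, and its other ring neighbour is an unlabelled carbon, also with a hydrogen. The alkyne has two unlike ends: C4 carries a hydrogen, and C1 carries a carbon that bears fluorine and two methyl groups. Two bonds form, C2-C4 and C3-C1, and two break, C2-N6 and N7-C3. N6 and N7 leave as dinitrogen. The new ring has six members and one nitrogen. In it C1 and C4 are neighbours, the methoxymethyl group stands on C2 next to that nitrogen, and the fluorinated group stands on C1.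

As drawn, from left to right, this step is a Diels-Alder reaction of a triazine or pyridazine with an alkyne in which dinitrogen leaves in the same kinetic step. From the saddle point the path followed at this level leads down to the aromatic ring and dinitrogen; at the bicyclic adduct's geometry, far below the saddle point, it crosses a nearly flat shelf, falling only a little, without stopping at a minimum: on this path cycloaddition and loss of dinitrogen are one step.

One thing to pin down before any number: here the level is B3LYP-D3(BJ)/def2-SVP in the gas phase, energies are told in electronic energy and a barrier is measured from the complex of the two partners, save where something else is named. Likewise, bond orders are Wiberg bond orders in the IAO basis and charges are IAO charges.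

What height does the saddle point reach? The calculation finds a 24.6 kcal/mol barrier in electronic energy above the complex of the two partners at B3LYP-D3(BJ)/def2-SVP in the gas phase. Beside it stands a 26.0 kcal/mol barrier in electronic energy above the complex of the two partners at ωB97M-V/def2-TZVP//B3LYP-D3(BJ)/def2-SVP in the gas phase.

Height is one thing, position another. Where does the transition state lie? The transition state lies at 15% of the stretch of the path in which the bonds change. How much of the bonds' change has happened at that point? The four forming and breaking bonds have made 20% of their change in bond order at the transition state, on average: by that measure (under 40% early, over 60% late) it is early; where it lies on the way, in per cent of the stretch, is another measure. Is either new bond ahead of the other there? C2-C4 and C3-C1 are about equally far along at the transition state. And the two breaking bonds, C2-N6 and N7-C3? C2-N6 and N7-C3 are about equally far along at the transition state.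

Now the whole stretch. Do C2-C4 and C3-C1 change together or one after the other? Along the path C2-C4 and C3-C1 change together. And C2-N6 and N7-C3? Along the path C2-N6 and N7-C3 change together. Do the forming bonds move at once with the breaking ones, or in turn? Along the path C2-N6 lags behind C2-C4, and along the path C3-C1 changes before N7-C3. How far apart do C2-C4 and C2-N6 stand? C2-C4 has made half of its change by 26% of the stretch of the path in which the bonds change, and C2-N6 has made half of its change by 70% of that stretch. The path runs in two stages through a single transition state, with no minimum between them.

What lengths do C2-C4, C3-C1, C2-N6 and N7-C3 have along the way? Once 25% of the stretch of the path in which the bonds change lies behind, the electronic energy at B3LYP-D3(BJ)/def2-SVP in the gas phase has come to 14.9 kcal/mol above the complex of the two partners; C2-C4 measures 1.91 Å (bond order 0.67), C3-C1 measures 1.93 Å (0.65), C2-N6 measures 1.44 Å (1.05), N7-C3 measures 1.43 Å (1.10). And close to the end of the stretch, what remains of C2-N6 and N7-C3? Once 99% of that stretch lies behind, the energy has come to -64.7 kcal/mol; C2-C4 measures 1.42 Å (bond order 1.33), C3-C1 measures 1.41 Å (1.34), C2-N6 measures 2.30 Å (0.09), N7-C3 measures 2.33 Å (0.09).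

At 99% of that stretch the path is not yet at its end: the energy there lies 31.4 kcal/mol above the minimum at the product end of the path. The calculation gives a reaction energy of -96.1 kcal/mol in electronic energy between the minima at the two ends of the path at B3LYP-D3(BJ)/def2-SVP in the gas phase.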